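`C/[CH:5]=[C:7](\O)[C:9](=O)[C:8](N)=O`

The ring of reacting atoms at the saddle point has four members, C5, C7, C9 and C8, and the step that passes through it is `C/[CH:5]=[C:7](\O)[C:9](=O)[C:8](N)=O>>C[CH:5]([C:8](N)=O)[C:7](O)=[C:9]=O`. The steps of one class all share one pattern of changing bonds between the same elements; in this step a carbon-carbon bond forms, a carbon-carbon bond breaks, a carbon-carbon single bond becomes a double bond and a carbon-carbon double bond becomes a single bond; the members are steps that start from one molecule, taken from two public data sets and computed anew. For the class it counts which bonds change and which of them share an atom, nothing else in the molecule; no member has more than 10 non-hydrogen atoms.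

The reactant is an open chain with a methyl group at one end and a primary amide group at the other. C5 carries that methyl group and one hydrogen, and a carbon-carbon double bond joins it to C7. C7 carries a hydroxyl group, and C5, C7 and that hydroxyl group make up an enol. A single bond joins C7 to C9, a ketone carbon with its own carbonyl oxygen. Another single bond joins C9 to C8, the carbon of the amide group, which bears a carbonyl oxygen and the amide nitrogen with its two hydrogens. The two carbonyl groups therefore stand on neighbouring carbons.

In this step C9-C8 breaks and C8-C5 forms. C9-C7 rises to a double bond, and C7-C5 drops to a single bond. The product is a ketene: the new C9-C7 double bond lies next to the carbonyl of C9, and C9 now has only two neighbours, C7 and its oxygen. C7 bears the hydroxyl group. C5 is now a saturated carbon with four different substituents: the methyl group, one hydrogen, C7 and the amide carbon C8.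

In this class one molecule passes through the saddle point; level, geometries and harmonic frequencies: B3LYP-D3(BJ)/def2-SVP; an ideal gas, 298.15 K, 1 atm; barriers count from the minimum at the reactant end of the path. A free energy of activation holds more than the electronic barrier: the changes in zero-point energy and thermal enthalpy, and the entropy change times minus the temperature. -2.0 kcal/mol: that is the correction of this step, whose barrier is 75.1 kcal/mol in electronic energy and 73.1 kcal/mol in free energy. 812 of this class's steps give a median correction of -2.1 kcal/mol; their middle four fifths span -3.8 kcal/mol to -0.1 kcal/mol; the step told here lies inside that range. For a further step of the class: its electronic barrier less 2.1 kcal/mol, margin 2.0 kcal/mol: enough in at least four of five counted steps. The rule's answer for this step is 73.0 kcal/mol, the calculated barrier 73.1 kcal/mol; they part by 0.1 kcal/mol: inside the margin.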